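The reaction is `C=C/[CH:7]=[N+:8](/C)[O-:5].FC(F)(F)[N:3]=[CH2:4]>>C=C[C@H:7]1[N:8](C)[O:5][CH2:4][N:3]1C(F)(F)F`. In the nitrone, C7 carries one hydrogen and a vinyl group, N8 carries a methyl group and a formal positive charge, and O5 carries the formal negative charge. In the imine, N3 bears a trifluoromethyl group, and C4 is a methylene end with two hydrogens. The step drawn here, read from left to right, is a 1,3-dipolar cycloaddition of a nitrone to an imine. The nitrone brings three atoms in a row to the reaction: C7, double-bonded to N8, and O5, single-bonded to N8. The imine brings N3 and C4, joined by a double bond. Two bonds form: C7-N3 forms between the nitrone's carbon and the imine's nitrogen, and O5-C4 forms between the nitrone's oxygen and the methylene carbon. In the same step C7-N8 drops to a single bond, and N3-C4 drops to a single bond. The product is a five-membered ring with three heteroatoms in it and no formal charges: C7 is now a stereocentre bonded to both N8 and N3, and the methylene carbon C4 stands between O5 and N3. B3LYP-D3(BJ)/def2-SVP for energies, geometries and harmonic frequencies alike, ideal gases at 298.15 K and 1 atm each; in this class two molecules meet at the saddle point, and barriers count from the separated molecules. A free energy of activation holds more than the electronic barrier: the changes in zero-point energy and thermal enthalpy, and the entropy change times minus the temperature. This step's barrier is 2.7 kcal/mol in electronic energy and 17.1 kcal/mol in free energy: a correction of +14.4 kcal/mol. At the saddle point the two partners travel and tumble as one body; the free motion that is lost shows in the entropy term, +13.5 kcal/mol by itself. In the 64 steps counted for this class the median correction is +15.0 kcal/mol, four in five from +14.4 kcal/mol to +15.8 kcal/mol; this step's correction lies at the lower end of that range. The rule to carry over: electronic barrier plus 15.0 kcal/mol gives the barrier in free energy, within 0.8 kcal/mol for at least four in five counted steps. On this step the rule predicts 17.7 kcal/mol, the calculation finds 17.1 kcal/mol, 0.6 kcal/mol away, inside the margin.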